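The groups on the reacting atoms can be read straight off the drawing: `[BH3-:9][NH3+:7].C/[N:5]=[CH:4]/C1OCCO1>>[BH2:9][NH2:7].C[NH:5][CH2:4]C1OCCO1`. The step drawn here, read from left to right, is a transfer of two hydrogens from an amine borane to an imine. The amine borane `[BH3-:9][NH3+:7]` is a boron joined to a nitrogen, B9 to N7, with three hydrogens on each and nothing else attached. As drawn, B9 carries a formal minus charge and N7 a formal plus charge. Of the six hydrogens, two react: H9 on B9 and H7 on N7. The imine `C/[N:5]=[CH:4]/C1OCCO1` has a methyl group on N5 and, on C4, one hydrogen and a ring. That substituent is a five-membered ring of two oxygens and three carbons, attached through the carbon that lies between the two oxygens. The imine is drawn with the methyl group and this ring on opposite sides of the C4-N5 double bond. N5 carries no hydrogen as drawn. Two bonds form and two break, all four of them bonds to hydrogen. The B9-H9 bond breaks and the H9-C4 bond forms: the hydrogen on boron goes to the imine carbon. The H7-N7 bond breaks and the H7-N5 bond forms: the hydrogen on nitrogen goes to the imine nitrogen. The C4-N5 double bond drops to a single bond. No bond of the ring changes, and the methyl group stays where it is on N5. New in `C[NH:5][CH2:4]C1OCCO1`, a secondary amine, are the hydrogens the former H9 on C4 and the former H7 on N5. Its partner `[BH2:9][NH2:7]` has two hydrogens on B9 and two on N7, and as drawn neither atom bears a formal charge. The geometries come from B3LYP-D3(BJ)/def2-SVP; the barriers, electronic energies in the gas phase, count from the complex of the two partners. Counted from the separated molecules this step's barrier at B3LYP-D3(BJ)/def2-SVP is 0.5 kcal/mol: the two first bind to a complex 15.1 kcal/mol below them, and it is from that complex that the climb to the saddle point starts; so the barriers here count from it. The depth of the complex is no sharp number here: in a double-zeta basis close partners borrow each other's basis functions, and that lowers both the complex and the transition state by a few kcal/mol against the separated molecules. +2.5 kcal/mol: by so much this step's barrier moves from B3LYP-D3(BJ)/def2-SVP, 15.6 kcal/mol, to B3LYP-D3(BJ)/def2-TZVP, 18.1 kcal/mol. Among the 55 steps of its class computed alike the median move is +1.9 kcal/mol; between +1.0 kcal/mol and +2.6 kcal/mol lie eight of ten: this step lies inside that span. What to allow for on a next step of this class computed alike: 0.9 kcal/mol around the barrier at B3LYP-D3(BJ)/def2-SVP with the class's median added, as in eight of ten or more of these steps. For this step too the sum came within the allowance: 17.5 kcal/mol, 0.6 kcal/mol from its barrier at B3LYP-D3(BJ)/def2-TZVP; taken as it is, the barrier at B3LYP-D3(BJ)/def2-SVP misses that at B3LYP-D3(BJ)/def2-TZVP by 2.5 kcal/mol; this step is one of the 55 steps counted.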